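The bonds to be made and broken can be read between the labelled atoms of this reaction: `C/[N:9]=[C:1](\C)[O:5][C:4](=O)c1ccc(Br)cc1>>C[N:9]([C:1](C)=[O:5])[C:4](=O)c1ccc(Br)cc1`. The step drawn here, read from left to right, is a Mumm rearrangement. The bond to be made is N9-C4, and the bond to be broken is O5-C4. Two further bonds change their drawn order: C1-O5 rises to a double bond and C1-N9 drops to a single bond. All four changes belong to the same step, and one molecule goes in and one comes out, with the same atoms.

In the reactant, a chain of four atoms carries the whole change: N9, C1, O5 and C4, in that order. N9 is a doubly bonded nitrogen with one methyl group on it and nothing else besides C1. C1 carries a methyl group of its own, the double bond to N9 and the single bond to O5. O5 is the bridge between the two carbons C1 and C4. C4 is a carbonyl carbon: besides O5, it bears a doubly bonded oxygen that takes no part in the bonds named here, and a benzene ring with a bromine atom para to C4. N9 and C4 are not bonded in the reactant; two atoms, C1 and O5, stand between them.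

The product is an imide with C4 on N9. N9 now bears three carbons: its methyl group, C1 and C4. O5 is now the carbonyl oxygen of an acetyl group, bonded to C1 and to no other atom.

The geometries come from B3LYP-D3(BJ)/def2-SVP; the barriers, electronic energies in the gas phase, count from the reactant at its lowest located minimum. The barrier of this step: 21.2 kcal/mol at B3LYP-D3(BJ)/def2-SVP; 21.0 kcal/mol at B3LYP-D3(BJ)/def2-TZVP; the move, -0.2 kcal/mol. Of its class 39 steps are computed alike: for them that move has a median of 0.0 kcal/mol, and eight of ten lie between -0.5 kcal/mol and +0.5 kcal/mol: this step lies inside that span. Between B3LYP-D3(BJ)/def2-SVP and B3LYP-D3(BJ)/def2-TZVP the class's median move is small, 0.0 kcal/mol: on a next step of this class computed alike it is the allowance that counts: 0.5 kcal/mol around the barrier at B3LYP-D3(BJ)/def2-SVP with the median added, as in eight of ten or more of these steps. Held against this step: the sum, 21.2 kcal/mol, lies 0.2 kcal/mol from the barrier at B3LYP-D3(BJ)/def2-TZVP, 21.0 kcal/mol: inside the allowance.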